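`CO[c:4]1o[cH:3][cH:6][cH:7]1.Fc1cccc([CH:9]=[O:5])c1`

What is the barrier of the step below, given that one saddle point can be quoted as several different numbers? The answer starts from the drawn structures. In the five-membered ring, C4 bears the methoxy group and is bonded to the ring oxygen. C3 is bonded to the same ring oxygen and carries a hydrogen, while C6 and C7 complete the ring between them. In the other molecule, C9 is the aldehyde carbon, bearing a hydrogen and the fluorinated benzene ring, and O5 is its oxygen. The reaction as drawn is `CO[c:4]1o[cH:3][cH:6][cH:7]1.Fc1cccc([CH:9]=[O:5])c1>>CO[C@:4]12O[C@H:3]([CH:6]=[CH:7]1)[C@@H:9](c1cccc(F)c1)[O:5]2`. Two bonds form, C3-C9 and C4-O5. C9-O5 drops to a single bond, C6-C7 rises to a double bond, and C3-C6 and C7-C4 each drop to a single bond. As drawn, from left to right, this step is a hetero-Diels-Alder reaction of a diene with a heterodienophile.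

Three questions are open. How high does the saddle point stand in each kind of energy? From which zero is it counted? Where does the step lead?

Here the level is ωB97M-V/def2-TZVP//B3LYP-D3(BJ)/def2-SVP in the gas phase, energies are told in electronic energy and a barrier is measured from the separated molecules, save where something else is named. This step's numbers are for its exo transition state, which lies above the endo one. The bare electronic energy is the first entry, and the step has a barrier of 16.0 kcal/mol at ωB97M-V/def2-TZVP//B3LYP-D3(BJ)/def2-SVP in the gas phase, in electronic energy, above the separated molecules. Zero-point energy is the vibrational energy that a molecule keeps even at the bottom of its potential well. This term enters in a barrier of 17.2 kcal/mol at ωB97M-V/def2-TZVP//B3LYP-D3(BJ)/def2-SVP in the gas phase, in electronic energy with zero-point energy, above the separated molecules. The following entry is a barrier of 16.6 kcal/mol at ωB97M-V/def2-TZVP//B3LYP-D3(BJ)/def2-SVP in the gas phase, in enthalpy, above the separated molecules. The calculation then arrives at a barrier of 30.5 kcal/mol at ωB97M-V/def2-TZVP//B3LYP-D3(BJ)/def2-SVP in the gas phase, in free energy (harmonic, 1 atm), above the separated molecules. A different treatment of the low modes brings a barrier of 31.4 kcal/mol at ωB97M-V/def2-TZVP//B3LYP-D3(BJ)/def2-SVP in the gas phase, in free energy (low modes after Grimme, 1 atm), above the separated molecules. Changing the standard state of the harmonic treatment brings a barrier of 28.6 kcal/mol at ωB97M-V/def2-TZVP//B3LYP-D3(BJ)/def2-SVP in the gas phase, in free energy (harmonic, 1 M), above the separated molecules. The same change for the low-mode treatment brings a barrier of 29.5 kcal/mol at ωB97M-V/def2-TZVP//B3LYP-D3(BJ)/def2-SVP in the gas phase, in free energy (low modes after Grimme, 1 M), above the separated molecules.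

All of these counts begin at the separated molecules. The two partners also form a complex, and this minimum at the reactant end of the path is a second zero. How high is the saddle point above it? From this complex, the step has a barrier of 20.3 kcal/mol at ωB97M-V/def2-TZVP//B3LYP-D3(BJ)/def2-SVP in the gas phase, in electronic energy, above the complex of the two partners. The last free-energy treatment above, started from the same complex, comes to a barrier of 22.7 kcal/mol at ωB97M-V/def2-TZVP//B3LYP-D3(BJ)/def2-SVP in the gas phase, in free energy (low modes after Grimme, 1 M), above the complex of the two partners. Counted from the complex of the two partners the barrier in electronic energy at B3LYP-D3(BJ)/def2-SVP in the gas phase is 6.9 kcal/mol higher than counted from the separated molecules. One caution: in a basis of this size each partner borrows the other's basis functions once the two are close, which lowers the complex and the transition state by a few kcal/mol against the separated molecules (basis-set superposition).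

Where does the step lead? The path ends with a reaction energy of 0.5 kcal/mol at ωB97M-V/def2-TZVP//B3LYP-D3(BJ)/def2-SVP in the gas phase, in electronic energy, between the minima at the two ends of the path. The geometry level shows a reaction energy of 8.7 kcal/mol at B3LYP-D3(BJ)/def2-SVP in the gas phase, in electronic energy, between the minima at the two ends of the path.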